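Start with what the forecaster could see: the structures, the bonds that change, the level and the medium. It could see no number of the calculation. You now have the same view, so here is the reaction as drawn: `N[C:3](=O)[N:5](O)[CH2:6]O>>O/[N:5]=[CH:6]/O.N[CH:3]=O`.

Read the reactant `N[C:3](=O)[N:5](O)[CH2:6]O` atom by atom. C3 carries an amino group and a carbonyl oxygen, and it is bonded to N5. N5 carries a hydroxyl group and is bonded to C6. C6 carries a second hydroxyl group and H6. On the other side of the arrow stand two fragments: `O/[CH:6]=[N:5]/O` holds N5 and C6, and `N[CH:3]=O` holds C3 with the former H6 now attached.

Which bonds change? C3-H6 forms. C6-H6 and N5-C3 break. C6-N5 rises to a double bond. So H6 moves from C6 to C3, one molecule becomes two, and the reacting atoms form a ring of four atoms.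

What would you make of that ring? The forecaster reasoned that a four-centre hydrogen migration would be poorly aligned for orbital overlap. It argued that such a shift would lack the help of a cyclic six-atom delocalization. Next it turned to the hydroxyl group on N5. The forecaster thought that this group would make the nitrogen a poorer donor into the carbonyl and would weaken N5-C3. Two things should therefore act on the barrier: the four-atom geometry should keep it up and the weakened bond should bring it down. The forecaster pictured the hydrogen roughly midway between the two carbons, with C6-H6 stretched. It expected N5-C3 to be on its way to breaking as well. The forecaster judged that breaking and forming would both be substantially advanced and neither complete. It concluded that the transition state would be central.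

Now to the calculation. Energies are given in electronic energy at ωB97M-V/def2-TZVP//B3LYP-D3(BJ)/def2-SVP in the gas phase, unless something else is named, and a barrier is counted from the minimum at the reactant end of the path. Begin with the two ends of the path: this step comes with a reaction energy of 2.3 kcal/mol in electronic energy between the minima at the two ends of the path at ωB97M-V/def2-TZVP//B3LYP-D3(BJ)/def2-SVP in the gas phase.

And how high is the pass between them? The calculation gives a barrier of 74.5 kcal/mol in electronic energy above the minimum at the reactant end of the path at ωB97M-V/def2-TZVP//B3LYP-D3(BJ)/def2-SVP in the gas phase. The blind forecast of 49.0 kcal/mol for the barrier in electronic energy above the minimum at the reactant end of the path at ωB97M-V/def2-TZVP//B3LYP-D3(BJ)/def2-SVP in the gas phase lies 25.5 kcal/mol under the calculated value.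

Is the structure at the top a genuine saddle point? The optimised geometry has a single imaginary frequency of 1199i cm-1.

Take the bond that H6 leaves. The path takes you from C6-H6 measuring 1.11 Å at the reactant end of the path to C6-H6 measuring 1.61 Å at the transition state. The forecast of 1.38 Å for C6-H6 is 0.23 Å shorter than the calculated value.

What about the carbon that receives H6? The optimised saddle point has C3-H6 measuring 1.35 Å, and the path ends with C3-H6 measuring 1.11 Å at the product end of the path.

Now turn to the link between the two future fragments. Here you go from N5-C3 measuring 1.39 Å at the reactant end of the path to N5-C3 measuring 1.56 Å at the transition state. The forecast of 1.95 Å for N5-C3 is 0.39 Å longer than the calculated value.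

Lengths give you one view of the saddle point, and the electrons give you a second. By bond order is meant the Wiberg bond order in the IAO basis, by charge the IAO charge, at B3LYP-D3(BJ)/def2-SVP. Follow the moving hydrogen: you find a charge of 0.11 e on H6 at the reactant end of the path, and then a charge of -0.01 e on H6 at the transition state. The carbon it departs from shows a charge of 0.07 e on C6 at the reactant end of the path, and then a charge of 0.30 e on C6 at the transition state. The carbon it arrives at shows a charge of 0.48 e on C3 at the reactant end of the path, and then a charge of 0.40 e on C3 at the transition state.

What do the bonds look like at the top? In the calculation you see C3-H6 with a bond order of 0.52 and C6-H6 with a bond order of 0.28. Beside them stand N5-C3 with a bond order of 0.77 and C6-N5 with a bond order of 1.08.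

How far has each bond come, then? C3-H6 has made 57% of its change in bond order. C6-H6 has made 70% of its change in bond order. N5-C3 has made 31% of its change in bond order. On average the three forming and breaking bonds stand at 53% of their change in bond order. The blind forecast that the transition state would be central holds: this is a central transition state.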